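Question: in the reaction `N[C:4](=O)[CH3:3].N[OH:2]>>[CH4:3].N[O:2][C:4](N)=O`, which bonds have to be made and broken, and how high is the barrier of this step when it is computed in two ways and set among steps of its kind? C3-H2 and C4-O2 form; O2-H2 and C3-C4 break. A carbon-hydrogen bond forms, a carbon-oxygen bond forms, a carbon-carbon bond breaks and a hydrogen-oxygen bond breaks: this pattern the step shares with the other members of its class, steps that start from two molecules, all from a public data set, all recomputed alike. The class takes in which changing bonds share an atom and leaves out all else in a structure; in size the members go up to 10 non-hydrogen atoms. One reactant, `[CH3:3][C:4](N)=O`, is acetamide: C4 is a carbonyl carbon that bears an amino group, a doubly bonded oxygen and the methyl carbon C3, and C3 carries three hydrogens. The other reactant, `N[OH:2]`, is hydroxylamine: O2 is the hydroxyl oxygen, it carries H2 and it is bonded to a nitrogen with two hydrogens. Both molecules are neutral, and neither contains a ring. At the saddle point C3, C4, O2 and H2 form a ring of four atoms. H2 passes from O2 to C3, and O2 takes the place of C3 on C4. C3 now bears four hydrogens, the former H2 among them, as methane, `C`. The second product, `N[O:2][C:4](N)=O`, is the carbamoyl derivative of hydroxylamine, in which C4 now bears O2 and O2 now bears C4. The geometries come from B3LYP-D3(BJ)/def2-SVP; the barriers, electronic energies in the gas phase, count from the separated molecules. At B3LYP/def2-SVP this step's barrier is 68.1 kcal/mol, at B3LYP-D3(BJ)/def2-SVP 64.1 kcal/mol: a move by -4.0 kcal/mol. Among the 69 steps of its class computed alike the median move is -4.2 kcal/mol; between -5.2 kcal/mol and -3.4 kcal/mol lie eight of ten: this step lies inside that span. What to allow for on a next step of this class computed alike: 1.0 kcal/mol around the barrier at B3LYP/def2-SVP with the class's median added, as in eight of ten or more of these steps. Left as it stands, this step's 68.1 kcal/mol at B3LYP/def2-SVP lies 4.0 kcal/mol from its barrier at B3LYP-D3(BJ)/def2-SVP; adding the median gives 63.9 kcal/mol and leaves 0.2 kcal/mol: within the allowance. The 69 steps counted include this step.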